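The bonds to make and break in `N#Cc1cccc(/[C:7](=[CH:6]/[CH:1]=[CH2:3])[CH:4]=[CH2:2])c1>>N#Cc1cccc([C:7]2=[CH:4][CH2:2][CH2:3][CH:1]=[CH:6]2)c1` are quickly told: C3-C2 forms, and no bond is lost outright. The rest is a reshuffle of double bonds. C3-C1 drops to a single bond, C4-C2 drops to a single bond, and C6-C7 drops to a single bond. C1-C6 rises to a double bond, and C7-C4 rises to a double bond.

Reading the starting material the way I read any substrate, I see an open chain of six carbons, running C2, C4, C7, C6, C1, C3, with double bonds alternating along it. Each end of the chain is a methylene end, C2 on one side and C3 on the other. The arene ring hangs on C7, one of the two carbons of the chain's middle double bond, and it carries the cyano group meta to that attachment. As drawn, C1 and C4 stand cis across that middle double bond, so both arms of the chain lie on one side of it, and C2 and C3 can meet.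

Join C2 to C3 and the chain closes on itself into a six-membered ring made of C7, C4, C2, C3, C1 and C6. Walk round that ring in the product: C2 and C3 are now two neighbouring methylene groups, C4 is double-bonded to C7, C6 is double-bonded to C1, and the single bond between C7 and C6 links those two double bonds into a ring diene. Three double bonds of the chain go in; two ring double bonds and one new single bond come out. No atom is added or lost and no hydrogen changes carbon, so the product is an isomer of the starting material. The arene ring and the cyano group are untouched on both sides of the arrow.

How high is the barrier to this closure?

No structure was relaxed in a solvent: each number there rests on single points at the gas-phase geometries and is set against the gas phase; energies are electronic, at B3LYP-D3(BJ)/def2-SVP, the barrier counted from the minimum at the reactant end of the path; 0.5 kcal/mol or less counts as about the same. The calculation gives this ring closure a barrier of 19.4 kcal/mol in the gas phase. With the conductor-like model, acetonitrile lowers the barrier by 0.4 kcal/mol; toluene lowers it by 0.2 kcal/mol: both count as about the same as in the gas phase. C2 and C3 are the carbons joined in the new bond. With SMD, acetonitrile lowers the barrier by 0.9 kcal/mol; toluene lowers it by 0.6 kcal/mol. Which of the two continuum models is used, the conductor-like one or SMD, moves the barrier by no more than 0.5 kcal/mol for either solvent. By charge is meant the IAO charge. The labelled atoms are the six chain carbons C1, C2, C3, C4, C6 and C7 as drawn: at them C3-C2 forms, C3-C1, C4-C2 and C6-C7 drop to single bonds, and C1-C6 and C7-C4 rise to double bonds. The labelled atoms bear about as much charge, whatever its sign, at the transition state as at the reactant end of the path. In every 100 steps computed alike whose labelled atoms bear about as much charge, signs aside, at the transition state, acetonitrile in the conductor-like model lowers the barrier in 51, raises it in 16 and leaves it about the same in 33: this step belongs to the 33 with about the same barrier; in SMD acetonitrile lowers this step's barrier.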